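I start with what is drawn. The diene is `C[C:4]1=[CH:7][CH:8]=[CH:3]C1`. A methyl group sits on C4, and C3 carries no methyl group. C3 and C4 are the two ends of the diene, with C7 and C8 between them, and one ring methylene links those two ends. The partner is `CC(=O)OC[CH:9]=[O:6]`. C9 and O6 are the aldehyde's carbon and oxygen, and an acetoxymethyl group sits on C9.

Two bonds must form, and the ends can pair up in two ways. The meta pairing, drawn for its endo path, is `C[C:4]1=[CH:7][CH:8]=[CH:3]C1.CC(=O)OC[CH:9]=[O:6]>>CC(=O)OC[C@H:9]1[C@@H:3]2C[C@@:4](C)([CH:7]=[CH:8]2)[O:6]1`. Here C3-C9 forms and C4-O6 forms. The ortho pairing, drawn for its endo path, is `C[C:4]1=[CH:7][CH:8]=[CH:3]C1.CC(=O)OC[CH:9]=[O:6]>>CC(=O)OC[C@H:9]1[C@:4]2(C)C[C@@H:3]([CH:8]=[CH:7]2)[O:6]1`. Here C4-C9 forms and C3-O6 forms. Each pairing goes by two names, endo and exo, with the same bonds made, so I have four paths. In each of them C7-C8 rises to a double bond, and C3-C8, C4-C7 and C9-O6 drop to single bonds. At each transition state the reacting atoms form a ring of six atoms.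

What would the structures lead one to guess? The forecaster reasoned that the methyl group on C4 would enlarge the orbital lobe on C3. The forecaster reasoned that the accepting lobe of the aldehyde would be concentrated on C9. It expected that C3 to C9 would be the strongest contact, with O6 closing onto C4. The forecaster argued that the ortho pairing would be mismatched and would force the carbon-carbon bond onto the methyl-bearing C4. The forecaster expected that both meta paths would lie below both ortho paths. The forecaster reasoned that the endo placement of the acetoxymethyl group would gain contact with the diene ring. The forecaster expected that endo would edge out exo in both families.

Unless something else is named, barriers are counted from the separated molecules and given in electronic energy, in the gas phase, at ωB97M-V/def2-TZVP//B3LYP-D3(BJ)/def2-SVP. Turning to the four barriers, the blind forecast that the barriers would rise in the order the endo meta path, the exo meta path, the endo ortho path and the exo ortho path holds: in rising order of the barrier in electronic energy above the separated molecules at ωB97M-V/def2-TZVP//B3LYP-D3(BJ)/def2-SVP in the gas phase: the endo meta path, 14.9 kcal/mol; the exo meta path, 16.5 kcal/mol; the endo ortho path, 18.6 kcal/mol; the exo ortho path, 22.0 kcal/mol.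

I take the two meta paths side by side. The barrier in electronic energy above the separated molecules at ωB97M-V/def2-TZVP//B3LYP-D3(BJ)/def2-SVP in the gas phase of the endo meta path lies 1.6 kcal/mol below that of the exo meta path. The endo meta path is favoured over the exo meta path, of the paths computed. Now I set the endo meta path beside the endo ortho path. The barrier in electronic energy above the separated molecules at ωB97M-V/def2-TZVP//B3LYP-D3(BJ)/def2-SVP in the gas phase of the endo meta path lies 3.7 kcal/mol below that of the endo ortho path. The exo ortho path comes next. The barrier in electronic energy above the separated molecules at ωB97M-V/def2-TZVP//B3LYP-D3(BJ)/def2-SVP in the gas phase of the endo meta path lies 7.1 kcal/mol below that of the exo ortho path.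

Now the transition states themselves. By bond order is meant the Wiberg bond order in the IAO basis, at B3LYP-D3(BJ)/def2-SVP. The transition state is central in all four paths.

I begin with the endo meta path. C3-C9 has covered 54% of the way to its product bond order at the transition state of the endo meta path, and C4-O6 has covered 33% of the way to its product bond order. At the transition state of the endo meta path, C4-O6 is less advanced than C3-C9. Its exo partner is my next stop. C3-C9 has covered 54% of the way to its product bond order at the transition state of the exo meta path, and C4-O6 has covered 31% of the way to its product bond order. At the transition state of the exo meta path, C4-O6 is less advanced than C3-C9.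

I move to the ortho pairing, with its other pair of bonds. C4-C9 has covered 52% of the way to its product bond order at the transition state of the endo ortho path, and C3-O6 has covered 38% of the way to its product bond order. The exo name goes the same way through my list. C4-C9 has covered 51% of the way to its product bond order at the transition state of the exo ortho path, and C3-O6 has covered 40% of the way to its product bond order.

How evenly do the two bonds move on each path? In rising order of the synchronicity at the transition state: the exo meta path, 0.73, and the endo meta path, 0.75, about the same; the endo ortho path, 0.84, and the exo ortho path, 0.88, about the same.

That leaves the two ends of each reaction, the molecules on either side. In rising order of the reaction energy in electronic energy between the separate, relaxed molecules of the two sides at ωB97M-V/def2-TZVP//B3LYP-D3(BJ)/def2-SVP in the gas phase: the endo meta path, -16.3 kcal/mol, and the exo meta path, -15.3 kcal/mol, about the same; the endo ortho path, -13.2 kcal/mol, and the exo ortho path, -12.6 kcal/mol, about the same.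

Does the reaction energy go along with the barrier here?

Among the four paths, in every pair that differs in both, the lower barrier in electronic energy above the separated molecules at ωB97M-V/def2-TZVP//B3LYP-D3(BJ)/def2-SVP in the gas phase goes with the lower reaction energy between the separate, relaxed molecules of the two sides; in two further pairs the barrier differs though the reaction energy does not.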